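The structures of `O=[C:6]=[CH2:1].O=[C:7]=[CH:2]F>>O=[C:6]1[CH2:1][C:7](=O)[C@@H:2]1F` put an oxygen on each of the central carbons C6 and C7, two hydrogens on C1, and one hydrogen and one fluorine on C2. As drawn, from left to right, this step is a [2+2] cycloaddition of two ketenes to a cyclobutane-1,3-dione. One molecule, `[CH2:1]=[C:6]=O`, is ketene itself: C6 carries a double bond to its oxygen and a double bond to C1, and C1 is a methylene end. The other molecule, `O=[C:7]=[CH:2]F`, is fluoroketene: C7 carries a double bond to its oxygen and a double bond to C2, and C2 is the terminal carbon that holds the fluorine. Both molecules are open chains with an oxygen, a central carbon and a terminal carbon in a row. Neither C6 nor C7 bears a hydrogen, so each central carbon has only its oxygen and its terminal carbon as neighbours. Two bonds form, and each joins a terminal carbon of one molecule to the central carbon of the other. C1-C7 forms between the methylene end of ketene and the central carbon of fluoroketene. C6-C2 forms between the central carbon of ketene and the fluorine-bearing carbon. C1-C6 drops to a single bond, and C2-C7 drops to a single bond. No bond breaks in the drawing, and both carbon-oxygen double bonds stand on each side of the arrow. What is new in `O=[C:6]1[CH2:1][C:7](=O)[CH:2]1F` is a four-membered ring of carbon atoms, in which C1 and C2 link the two carbonyl carbons C6 and C7. C1 now has C6 and C7 as neighbours beside its two hydrogens. C2 has C6 and C7 as neighbours beside its hydrogen and fluorine, and it is not a stereocentre, despite the stereo mark in the reaction drawing, as only the labels tell C6 and C7 apart. In this class two molecules meet at the saddle point; level, geometries and harmonic frequencies: B3LYP-D3(BJ)/def2-SVP; ideal gases, 298.15 K, 1 atm each; barriers count from the separated molecules. From electronic to Gibbs free energy a barrier adds three changes: zero-point energy, thermal enthalpy, and entropy times minus the temperature. This reaction's barrier: 5.9 kcal/mol in electronic energy, 18.7 kcal/mol in free energy; the correction is +12.8 kcal/mol. By itself the entropy term is +11.8 kcal/mol: two molecules that moved freely are one unit at the saddle point, and that motion is now vibration. Four in five of 99 counted reactions of the class show a correction from +12.9 kcal/mol to +14.7 kcal/mol, median +13.8 kcal/mol; here it lies under that range. For a further reaction of the class: its electronic barrier plus 13.8 kcal/mol, margin 0.9 kcal/mol: enough in at least four of five counted reactions. For this reaction the sum is 19.7 kcal/mol, the computed barrier 18.7 kcal/mol: a gap of 1.0 kcal/mol, outside the margin.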